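Student: When someone quotes the barrier for this cycloaddition, which number do they mean?

Tutor: Let us start with the structures. The diene `[CH2:4]=[CH:7]/[CH:9]=[CH:5]/C` carries a methyl group on C5, while its other end, C4, is a bare methylene. The partner `[CH2:6]=[CH2:8]` has only hydrogens on C6 and C8. Two bonds form, C4-C6 and C5-C8. C7-C9 rises to a double bond, and C4-C7, C9-C5 and C6-C8 each drop to a single bond. The reacting atoms make a ring of six atoms at the transition state, and the product is `C[C@H]1C=CCCC1`.

From these structures alone, a forecaster reasoned that neither partner is activated for such a step. It reasoned that the methyl group should help the diene's filled orbital somewhat and should also get in the way at C5, so that its net effect on the barrier would be close to nothing. The barrier was therefore expected to sit where that of the parent pair would sit. For the reaction energy, the forecaster argued that two pi bonds would be traded for two sigma bonds, and it thought that the loss of conjugation in the diene should take back a part of the release.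

Now a convention is needed: unless something else is named, an energy here is an electronic energy at ωB97M-V/def2-TZVP on geometries from B3LYP-D3(BJ)/def2-SVP in the gas phase, and a barrier is counted from the separated molecules. For this saddle point the calculation gives a 22.4 kcal/mol barrier in electronic energy above the separated molecules at ωB97M-V/def2-TZVP//B3LYP-D3(BJ)/def2-SVP in the gas phase. The blind forecast of 25.0 kcal/mol for the barrier in electronic energy above the separated molecules at ωB97M-V/def2-TZVP//B3LYP-D3(BJ)/def2-SVP in the gas phase lies 2.6 kcal/mol over the calculated value. The two sides are separated by a -46.0 kcal/mol reaction energy in electronic energy between the separate, relaxed molecules of the two sides at ωB97M-V/def2-TZVP//B3LYP-D3(BJ)/def2-SVP in the gas phase. On that quantity, the blind forecast of -42.0 kcal/mol for the reaction energy in electronic energy between the separate, relaxed molecules of the two sides at ωB97M-V/def2-TZVP//B3LYP-D3(BJ)/def2-SVP in the gas phase lies 4.0 kcal/mol over the calculated value.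

That is only one way of quoting the barrier. Zero-point energy is the vibrational energy that a molecule keeps even in its lowest vibrational state. With it included one obtains a 24.8 kcal/mol barrier in electronic energy with zero-point energy above the separated molecules at ωB97M-V/def2-TZVP//B3LYP-D3(BJ)/def2-SVP in the gas phase. The next kind is a 23.5 kcal/mol barrier in enthalpy above the separated molecules at ωB97M-V/def2-TZVP//B3LYP-D3(BJ)/def2-SVP in the gas phase. Then comes a 36.2 kcal/mol barrier in free energy (harmonic, 1 atm) above the separated molecules at ωB97M-V/def2-TZVP//B3LYP-D3(BJ)/def2-SVP in the gas phase. Treating the low modes differently leaves a 36.2 kcal/mol barrier in free energy (low modes after Grimme, 1 atm) above the separated molecules at ωB97M-V/def2-TZVP//B3LYP-D3(BJ)/def2-SVP in the gas phase. With the other standard state the same saddle point has a 34.3 kcal/mol barrier in free energy (low modes after Grimme, 1 M) above the separated molecules at ωB97M-V/def2-TZVP//B3LYP-D3(BJ)/def2-SVP in the gas phase.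

The level can be varied too: on the geometries optimised at B3LYP-D3(BJ)/def2-SVP, the saddle point's and those of the minima on both sides, the barrier in electronic energy above the separated molecules in the gas phase comes to 16.6 kcal/mol at B3LYP-D3(BJ)/def2-SVP, 19.6 kcal/mol at B3LYP-D3(BJ)/def2-TZVP, 14.6 kcal/mol at PBE0-D3(BJ)/def2-SVP, 23.0 kcal/mol at ωB97X-D/def2-TZVP and 22.4 kcal/mol at ωB97M-V/def2-TZVP. Last, the medium: going from the gas phase to a conductor-like polarizable continuum model of toluene at B3LYP-D3(BJ)/def2-SVP, in electronic energy, moves the barrier, counted from the separated molecules, by 0.5 kcal/mol, which counts as about the same. For the second solvent model, going from the gas phase to a conductor-like polarizable continuum model of acetonitrile at B3LYP-D3(BJ)/def2-SVP, in electronic energy, moves the barrier, counted from the separated molecules, by 0.9 kcal/mol, which counts as about the same.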